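Groups first, read off the drawing. The nitrile imine `C[N-:1][N+:8]#[C:9]C(F)(F)F` has a methyl group on N1 and a trifluoromethyl group on C9, with N8 between them. The alkene `CC/[CH:6]=[CH:5]/C` has a methyl group on C5 and an ethyl group on C6, with one hydrogen on each of these two carbons, and the methyl and ethyl groups are drawn trans across C6-C5. The product side is a single molecule, `CC[C@@H:6]1[C:9](C(F)(F)F)=[N:8][N:1](C)[C@H:5]1C`. As drawn, from left to right, this step is a 1,3-dipolar cycloaddition of a nitrile imine to an alkene.

In the nitrile imine, N1 bears the formal negative charge, N8 bears the formal positive charge, and C9-N8 is drawn as a triple bond. Neither nitrogen has a formal charge in the product. Two bonds form: C9-C6 joins the trifluoromethyl carbon to the ethyl carbon, and N1-C5 joins the methyl nitrogen to the methyl carbon. No bond breaks outright. C6-C5 drops to a single bond, and C9-N8 is drawn as a double bond in the product. The product is a five-membered ring, running N1, N8, C9, C6, C5. C5 and C6 are stereocentres there, both drawn with a defined configuration.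

One set of geometries, optimised at B3LYP-D3(BJ)/def2-SVP, serves both levels; the energies are electronic, in the gas phase; a reaction energy is the difference between the separate, relaxed molecules of the two sides. For this step the calculation gives a reaction energy of -71.8 kcal/mol at M06-2X/def2-TZVP and of -75.1 kcal/mol at ωB97M-V/def2-TZVP; that is a shift of -3.3 kcal/mol. Over 323 counted steps of this class, the median shift is -3.4 kcal/mol, with eight of ten between -4.1 kcal/mol and -2.9 kcal/mol; this step is among those counted and lies inside that span. For a further step of this class, the estimate of the reaction energy at ωB97M-V/def2-TZVP is the value at M06-2X/def2-TZVP less 3.4 kcal/mol; the margin is 0.7 kcal/mol, that span's farthest reach from its median; what the margin covers is the shift's spread among the counted steps, not the error of either level. Worked on this step, -71.8 kcal/mol less 3.4 kcal/mol makes -75.2 kcal/mol; the calculation at ωB97M-V/def2-TZVP has -75.1 kcal/mol; 0.1 kcal/mol apart, inside the margin.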